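`COC(=O)[C:5]1=[CH:1][C@@H:7]2C[C@](C)(Cl)[C@H:9]1[O:4][C:8]2=O`

Which bonds have to be made and which broken, among C7-C8, C9-O4, C7-C1, C5-C9, C1-C5 and O4-C8, in `COC(=O)[C:5]1=[CH:1][C@@H:7]2C[C@](C)(Cl)[C@H:9]1[O:4][C:8]2=O>>COC(=O)[C:5]1=[CH:9][C@@](C)(Cl)C[CH:7]=[CH:1]1.O=[C:8]=[O:4]`?

The step drawn here, read from left to right, is a retro-Diels-Alder loss of carbon dioxide from the bicyclic adduct of a 2-pyrone and an alkene.

What is the molecule on the left? Its six-membered carbocycle runs through C5, C1, C7, a methylene carbon, a carbon bearing chlorine and a methyl group, and C9. A lactone bridge of two atoms, O4 and C8, spans this ring from C9 to C7. C8 is a carbonyl carbon, and C5 and C1 share a double bond.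

What stands on the right? One molecule is the ring diene `COC(=O)[C:5]1=[CH:9][C@@](C)(Cl)C[CH:7]=[CH:1]1`, with double bonds between C5 and C9 and between C7 and C1. The other is carbon dioxide, `O=[C:8]=[O:4]`, which holds C8 and O4.

Which links are gone? C7-C8 breaks and C9-O4 breaks, and these two bonds are what joined the bridge to the ring. No pair of atoms is newly joined.

Which of the remaining bonds change as drawn? C7-C1 rises to a double bond, and C5-C9 rises to a double bond. C1-C5 drops to a single bond. O4-C8 rises to a double bond.

What sits at the reacting atoms? C5 bears the methyl ester group. C1, C7 and C9 each carry one hydrogen. C7 and C9 are drawn as stereocentres on the left and as double-bond carbons on the right.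

The class is one in which one molecule becomes two; both reaction energies are differences between the separate, relaxed molecules of the two sides, product side less reactant side; a single level serves throughout, B3LYP-D3(BJ)/def2-SVP in the gas phase, for geometries and harmonic frequencies too. For this step the calculation gives a reaction energy of -4.0 kcal/mol in electronic energy and of -7.7 kcal/mol with zero-point energy: its correction is -3.7 kcal/mol. Zero-point energy is what vibrations hold even at absolute zero; one molecule ends as two, so some vibrations have turned into free motion, and the product side holds less zero-point energy. Over 8,144 computed steps of every class in which one molecule becomes two (up to 24 non-hydrogen atoms), the median correction is -3.8 kcal/mol, four in five from -5.0 kcal/mol to -2.4 kcal/mol; a step of an unknown class can go by this: take 3.8 kcal/mol off its electronic reaction energy, give or take 1.4 kcal/mol. The 384 steps counted for this class have their median correction at -3.6 kcal/mol, and four in five of the corrections lie between -3.8 kcal/mol and -3.1 kcal/mol; this step lies inside that range. The finer rule puts the reaction energy with zero-point energy of a further step of the class at its electronic reaction energy less 3.6 kcal/mol, margin 0.5 kcal/mol, as far as that range reaches from the median; it is the correction's spread that the margin measures: how accurate the reaction energy is at this level is another matter. Here the rule by the count of molecules yields -7.8 kcal/mol and the calculation -7.7 kcal/mol: a gap of 0.1 kcal/mol, inside that rule's margin of 1.4 kcal/mol. Worked with the class's median, -4.0 kcal/mol less 3.6 kcal/mol comes to -7.6 kcal/mol, 0.1 kcal/mol from the computed -7.7 kcal/mol, inside the class's margin of 0.5 kcal/mol; on this step neither rule is the closer.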